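On the reactant side stand two molecules, `C=[C:1]=[O:2]` and `[H]/N=[C:6](\C)[OH:3]`: a ketene with its cumulated carbon-carbon and carbon-oxygen double bonds, and an imidic acid whose central carbon carries a methyl group, an imine nitrogen and a hydroxyl group. The product is `[H]/N=[C:6](\C)[O:2][C:1](=C)[OH:3]`. C1-O3 forms, C6-O2 forms, C6-O3 breaks. To fix the names, partner A is `C=[C:1]=[O:2]`, which bears C1 and O2, and partner B is `[H]/N=[C:6](\C)[OH:3]`, which bears O3 and C6. In the calculation, where the path begins, the two partners lie side by side in one complex.

Bond by bond, the Wiberg order (IAO basis, at B3LYP-D3(BJ)/def2-SVP) at the reactant end of the path, then at the transition state, then at the product end: C1-O3 0.01, 0.78, 1.14; C6-O2 0.00, 0.35, 1.09; C6-O3 1.06, 0.49, 0.00; C1-O2 2.03, 1.32, 0.93.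

C1-O3 ties the hydroxyl oxygen to the central carbon of the ketene, and C6-O2 ties the ketene oxygen to the imidic carbon; among the bonds that form or break the one furthest along at the transition state is C1-O3, which forms, at 69% of its change in bond order; the one least far along is C6-O2, which forms, at 32%. A synchronicity of 1 would mean that the bonds that form or break (C1-O3, C6-O2 and C6-O3) have all gone through the same share of their change in bond order at the transition state; it is 0.81, and the bonds that only change their order are not counted in it. The hydroxyl group has to leave C6 while the ketene bends into a ring of four atoms at the transition state, and to reach its shape at the transition state partner B needs 44.2 kcal/mol of electronic energy and partner A 32.9 kcal/mol at B3LYP-D3(BJ)/def2-SVP in the gas phase: the larger part of the distortion is partner B's. Against that cost the computed structure shows an electronic interaction energy of -29.3 kcal/mol between the two distorted partners at the transition state at B3LYP-D3(BJ)/def2-SVP in the gas phase.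

Again reactant end, transition state, product end of the path: the labelled atoms' IAO charges, at B3LYP-D3(BJ)/def2-SVP, in e: C1 0.44, 0.39, 0.38; O2 -0.29, -0.48, -0.31; C6 0.37, 0.41, 0.38; O3 -0.48, -0.38, -0.48.

O2 is the carbonyl oxygen of the ketene, which ends as the bridging oxygen between C1 and C6 of the product, and O3 is the hydroxyl oxygen, which keeps its hydrogen throughout; of the three places it is at the transition state that O2 is most negative: by 0.19 e against the reactant end of the path, by 0.17 e against the product end; of the three places it is at the transition state that O3 is most positive: by 0.10 e against the reactant end of the path, by 0.10 e against the product end. Added up over the changing bonds that end at one atom, the Wiberg orders at the reactant end of the path, at the transition state and at the product end come to: O2 (C6-O2 and C1-O2): 2.03, 1.67, 2.02, lowest at the transition state; O3 (C1-O3 and C6-O3): 1.07, 1.27, 1.14, highest at the transition state. Where a labelled atom with two or more changing bonds is more negative at the transition state than at either end of the path, the sum of these bonds' orders is lowest at the transition state, by 0.10 or more against both ends, in 95 of every 100 such atoms in the steps computed for this set as this one was, neither lowest nor highest by that much in 5, and highest in 0; O2 belongs to the 95 with the lowest sum at the transition state. For this exchange of oxygen atoms at C6 the calculation finds a 50.6 kcal/mol barrier in electronic energy above the separated molecules at ωB97M-V/def2-TZVP//B3LYP-D3(BJ)/def2-SVP in the gas phase.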